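`C[S@:3](=[N:7]C(=O)C1CC1)[C:8](C)(C)[CH3:1]`

Which of the bonds H1-N7, H1-C1 and C8-S3 are made, and which are broken, in `C[S@:3](=[N:7]C(=O)C1CC1)[C:8](C)(C)[CH3:1]>>C[S:3][NH:7]C(=O)C1CC1.C[C:8](C)=[CH2:1]`?

The step drawn here, read from left to right, is a syn elimination of a sulfilimine over five centres, the nitrogen taking the beta hydrogen, giving an alkene and a sulfenamide.

H1 passes from C1 to N7: H1-N7 forms and H1-C1 breaks. C8-S3 breaks as well.

What does the reactant carry at these atoms? S3 bears a methyl group and C8, and it has a double bond to N7. It is drawn with a defined configuration. N7 bears a carbonyl group, whose carbon holds a cyclopropyl ring of three carbons. C8 bears two methyl groups and the methyl carbon C1, and C1 holds H1.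

What do the two products look like? The sulfenamide `C[S:3][NH:7]C(=O)C1CC1` has S3 between a methyl group and N7, joined to N7 by a single bond, and its sulfur has no configuration drawn. N7 there holds the former H1 and the carbonyl group. The alkene is `[CH2:1]=[C:8](C)C`: C1-C8 rises to a double bond, and C8 bears two methyl groups.

All barriers rest on electronic energies from B3LYP-D3(BJ)/def2-SVP; a solvent model enters by single points alone, on the geometries optimised in the gas phase; as its zero a barrier has the reactant at its lowest located minimum.

This step's barrier is 20.6 kcal/mol in the gas phase and 21.7 kcal/mol in a conductor-like polarizable continuum model of toluene, a shift of +1.1 kcal/mol with the change of medium.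

Taking the 75 counted steps of the class together, the median shift of the barrier is +1.7 kcal/mol; eight of ten lie between +0.7 kcal/mol and +2.5 kcal/mol; this step is one of the counted; it lies within that span.

Where a further step of this class comes in, the barrier in the gas phase plus 1.7 kcal/mol serves as the estimate of the one in the conductor-like model of toluene, plus or minus 1.0 kcal/mol, the span's greatest distance from the median; that margin is on the change of medium alone; the margin of this class is larger than half of its median shift (1.0 kcal/mol against 1.7 kcal/mol): in eight of ten counted steps the barrier shifts the same way, by +0.7 kcal/mol at one end and +2.5 kcal/mol at the other.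

With this step's own numbers the rule reads 20.6 kcal/mol plus 1.7 kcal/mol, or 22.3 kcal/mol; in the conductor-like model of toluene the calculation finds 21.7 kcal/mol, so that 0.6 kcal/mol lies between the two, inside the margin; the barrier in the gas phase, left as it is, lies 1.1 kcal/mol from the value computed in the conductor-like model of toluene. B3LYP-D3(BJ)/def2-SVP puts this step's gas-phase barrier too low: on the same geometries ωB97M-V/def2-TZVP gives 32.6 kcal/mol.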